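On seeing `C/[CH:6]=[CH:3]/[CH:7]=[CH2:1].C/[N:8]=[CH:4]/c1ccoc1>>C[C@@H:6]1[CH:3]=[CH:7][CH2:1][C@H:4](c2ccoc2)[N:8]1C`, the forecaster thought that the carbon-nitrogen double bond would make a poor partner for the diene. As drawn, from left to right, this step is a hetero-Diels-Alder reaction of a diene with a heterodienophile. Partner A is `[CH2:1]=[CH:7]/[CH:3]=[CH:6]/C`, which bears C1, C3, C6 and C7, and partner B is `C/[N:8]=[CH:4]/c1ccoc1`, which bears C4 and N8. Partner A is a chain of four carbons with its double bonds drawn at C1-C7 and C3-C6, and it carries a methyl group on C6. Partner B offers its double bond between C4 and N8, with a methyl group on N8 and a furan ring on C4. The product ring holds C1, C7, C3, C6, N8 and C4, six atoms in all. C1-C4 forms and C6-N8 forms. C7-C3 rises to a double bond, while C1-C7, C3-C6 and C4-N8 each drop to a single bond.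

The forecaster reasoned that partner B carried no electron-withdrawing group to lower its empty orbital. It thought that the lone pair on nitrogen would give no help. The electronic match with partner A should therefore be poor, and the barrier should stand above that of an all-carbon reaction with an activated partner. The two new bonds should also differ. The forecaster reasoned that C4 was the more electrophilic end of partner B and that C1 was the open end of partner A. C1-C4 should therefore be the shorter bond, the more developed of the two. The forecaster expected the methyl groups on C6 and N8 to keep C6-N8 long, and the reluctance of nitrogen to bond should do the same. That barrier and that difference between the bonds should place the transition state at the centre of the path.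

For the height of the climb, unless something else is named, an energy here is an electronic energy at ωB97M-V/def2-TZVP on geometries from B3LYP-D3(BJ)/def2-SVP in the gas phase and a barrier is counted from the separated molecules. A first figure is a barrier of 17.9 kcal/mol at B3LYP-D3(BJ)/def2-SVP in the gas phase, in electronic energy, above the separated molecules. Next stands a barrier of 24.2 kcal/mol at ωB97M-V/def2-TZVP//B3LYP-D3(BJ)/def2-SVP in the gas phase, in electronic energy, above the separated molecules. The blind forecast of 27.0 kcal/mol for the barrier in electronic energy above the separated molecules at ωB97M-V/def2-TZVP//B3LYP-D3(BJ)/def2-SVP in the gas phase came out 2.8 kcal/mol too high. Past the saddle point the path runs on to a reaction energy of -30.0 kcal/mol at ωB97M-V/def2-TZVP//B3LYP-D3(BJ)/def2-SVP in the gas phase, in electronic energy, between the separate, relaxed molecules of the two sides. The path has a single stage, and its saddle point carries a single imaginary frequency of 387i cm-1.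

What does it cost to distort each molecule into its shape at the saddle point? The electronic distortion energy of partner A at B3LYP-D3(BJ)/def2-SVP in the gas phase, 26.4 kcal/mol, is larger than that of partner B, 7.2 kcal/mol. Once distorted, the two meet with an electronic interaction energy of -15.8 kcal/mol between the two distorted partners at the transition state at B3LYP-D3(BJ)/def2-SVP in the gas phase.

Now the two bonds that form. The finished ring shows C1-C4 at 1.54 Å at the product end of the path. The optimised transition state has C1-C4 at 2.70 Å at the transition state. The forecast of 2.15 Å for C1-C4 came out 0.55 Å too short. For the bond at nitrogen, the ring shows C6-N8 at 1.47 Å at the product end of the path. At the saddle point the calculation places C6-N8 at 1.79 Å at the transition state. The forecast of 2.40 Å for C6-N8 came out 0.61 Å too long.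

How much bonding is there at that point? Bond orders are Wiberg bond orders in the IAO basis and charges are IAO charges, at B3LYP-D3(BJ)/def2-SVP. Along the carbon chain of partner A the structure has a C7-C3 bond order of 1.35 at the transition state, a C1-C7 bond order of 1.61 and a C3-C6 bond order of 1.28. The double bond drawn in partner B stands at a C4-N8 bond order of 1.45. For the two bonds that form, the bond order of C1-C4 at the transition state, 0.17, is smaller than that of C6-N8, 0.60. C6-N8 is further along than C1-C4 at the transition state, and along the path C6-N8 changes before C1-C4. Then there is the motion across the saddle point: C1-C4 makes up 10% of the stretching of the two forming bonds in the imaginary mode, and C6-N8 makes up 90% of the stretching of the two forming bonds in the imaginary mode. The step has a synchronicity of 0.44 at the transition state. Between the two molecules, partner B has given up 0.07 e of charge at the transition state, and partner A has taken up 0.07 e of charge at the transition state.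

How far has the step come at this point? C1-C4 has covered 17% of the way to its product bond order at the transition state, and C6-N8 has covered 61% of the way to its product bond order. The two forming bonds have made 39% of their change in bond order on average. The blind forecast that the transition state would be central does not hold: the transition state is early.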